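`[CH3:3][OH:6].COC(=O)c1ccc(/[CH:1]=[N:2]/C)cc1>>[CH2:3]=[O:6].COC(=O)c1ccc([CH2:1][NH:2]C)cc1`

`[CH3:3][OH:6].C/[CH:1]=[N:2]/C>>[CH2:3]=[O:6].C[CH2:1][NH:2]C`

The two reactions drawn here belong to one class: read from left to right, each is an uncatalysed transfer of two hydrogens from an alcohol to an imine.

Methanol stays the same in both reactions: a single carbon, C3, bears the oxygen O6, with H6 on that oxygen and H3 as one of the hydrogens on C3. The partner in each reaction is an imine, with a double bond between carbon C1 and nitrogen N2, and N2 carries a methyl group in both. Two bonds break, H3-C3 and O6-H6. Two bonds form, H3-C1 and H6-N2. H3 therefore passes from carbon to carbon, while H6 passes from oxygen to nitrogen. C3-O6 rises to a double bond, and C1-N2 drops to a single bond.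

The one group that differs stands directly on C1, a reacting atom on which the new bond H3-C1 forms. In the 4-(methoxycarbonyl)phenyl member, C1 is joined to a benzene ring, and the ring carries a methyl ester group at the para position. In the methyl member, C1 is joined to a methyl group. C1 also has one hydrogen of its own in each imine.

Both members give formaldehyde, made up of C3, O6 and the two hydrogens left on C3. The other product is a secondary amine with the former H6 on N2 and the former H3 on C1: a benzylic amine with the ring ester intact in the 4-(methoxycarbonyl)phenyl member, and ethylmethylamine in the methyl member.

The zero of both barriers is the separated molecules; gaps of 1.0 kcal/mol or less are left uncalled; the numbers compared are barriers at B3LYP-D3(BJ)/def2-SVP in the gas phase; both kinds of energy are computed on one set of geometries, optimised at B3LYP-D3(BJ)/def2-SVP, with the harmonic frequencies from there; the free energies are for 298.15 K, each molecule taken as an ideal gas at 1 atm; at the saddle point the two molecules move as one: of two molecules' translation and rotation only one molecule's is left, and the free energy counts that loss where the electronic energy does not.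

In electronic energy, the 4-(methoxycarbonyl)phenyl member has a barrier of 21.1 kcal/mol and the methyl member one of 19.9 kcal/mol, a gap of 1.2 kcal/mol with the methyl member as the lower.

For the 4-(methoxycarbonyl)phenyl member the barrier in free energy is 31.0 kcal/mol, for the methyl member it is 30.5 kcal/mol; at 0.5 kcal/mol apart the two are too close to call.

From electronic energy to free energy the 4-(methoxycarbonyl)phenyl member's barrier moves by +9.9 kcal/mol and the methyl member's by +10.6 kcal/mol; the gap, the methyl member's barrier less the 4-(methoxycarbonyl)phenyl member's, goes from -1.2 kcal/mol to -0.5 kcal/mol: a move of 0.7 kcal/mol.

With 192 pairs of 189 reactions of this class counted, barriers move by 10.4 kcal/mol in the median, gaps by 0.4 kcal/mol, each taken without its sign; in eight of ten pairs the gap moves by 1.0 kcal/mol at most; where the gap is called in electronic energy, in 103 pairs, the order holds in free energy in 88, turns in none and is too close to call in 15; this pair is one of those counted.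

Should a further pair of this class come up, take the gap in electronic energy as the estimate of the gap in free energy, usually to within 1.0 kcal/mol; the barriers themselves move at least twice as far: 10.4 kcal/mol in the median against 0.4 kcal/mol; these numbers leave aside how near the harmonic treatment comes to the truth.

This pair's gap moves by 0.7 kcal/mol, within the allowance of 1.0 kcal/mol; the pair's order, called in electronic energy, comes too close to call in free energy.

How often such an estimate holds was counted on some computed cases of the class; for further cases it may hold less often.

B3LYP-D3(BJ)/def2-SVP puts the electronic barriers too low: on the same geometries ωB97M-V/def2-TZVP gives 31.3 kcal/mol for the 4-(methoxycarbonyl)phenyl member and 30.3 kcal/mol for the methyl member.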